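The forecaster thought first of an ene-type group transfer in which the epoxide `CC1(C)CO1` would give up a hydrogen and the alkene `C=CC` would take it. The labelled reaction is `C[CH:2]=[CH2:1].C[C:7]1([CH3:3])O[CH2:6]1>>C[CH:2]([CH3:1])[CH2:6]O[C:7](C)=[CH2:3]`. Read off the drawn structures, C3-H3 breaks at one methyl group of the epoxide and C7-C6 breaks inside the three-membered ring. H3-C1 forms at the terminal alkene carbon and C6-C2 forms at the internal one. C7-C3 rises to a double bond, C2-C1 drops to a single bond, and the ring oxygen remains bonded to both C6 and C7 in the open-chain product `C=C(C)OCC(C)C`.

On the barrier, the forecaster reasoned that an ordinary methyl group should be a poor source of hydrogen and that an alkene without activating groups should be a reluctant partner. It reasoned that the framework would therefore be as costly as a thermal ene reaction of simple hydrocarbons. Against this, the forecaster argued that opening the small ring would give energy back and that the oxygen lone pairs would support the double bond developing at C7. The barrier was expected to lie above that of activated ene reactions and below that of a purely hydrocarbon case. On the geometry, the forecaster expected a long C6-C2 distance, since it thought that the joining of two carbons would be less advanced than the hydrogen transfer in a cyclic array of this kind. The forecaster judged C7-C6 to be a weak bond in the reactant and expected it to be stretched a good deal without being severed. With the hydrogen pictured between its two carbons and both carbon-carbon changes partial, the forecaster concluded that the transition state would be central.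

The saddle point and the energies are the RGD1 data set's: electronic energies at B3LYP-D3/TZVP in the gas phase, each side as the set optimised it, each molecule on its own. The set assigned the saddle point to this reaction with a trained classifier and reports no path followed from it at a DFT level. Bond orders (Wiberg, IAO basis) and IAO charges are ours, at B3LYP-D3(BJ)/def2-SVP on the set's geometries.

At the saddle point the reacting atoms form a ring of six atoms. For the new carbon-carbon contact the optimised structure has C6-C2 at 2.28 Å at the transition state, with a C6-C2 bond order of 0.39. The forecast of 2.20 Å for C6-C2 was 0.08 Å too short, which counts as a hit. The ring bond of the epoxide appears as C7-C6 at 1.77 Å, and it keeps a C7-C6 bond order of 0.55. On this distance, the forecast of 2.05 Å for C7-C6 was 0.28 Å too long. The hydrogen sits between its two carbons, with C3-H3 at 1.57 Å and H3-C1 at 1.24 Å. Turning from lengths to shares of change on the hydrogen side: C3-H3 has made 69% of its change in bond order, and H3-C1 has made 65% of its change in bond order. Among the carbon atoms, C7-C6 has made 44% of its change in bond order, and C6-C2 has made 40% of its change in bond order. Set against each other, H3-C1 is further along than C6-C2 at the transition state, and at the transition state, C3-H3 is further along than C7-C6. Over the whole set, the four forming and breaking bonds have made 55% of their change in bond order on average at the transition state. As to where the saddle point stands between the two sides, the blind forecast that the transition state would be central holds: this is a central transition state.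

The energies come next. The calculation gives a reaction energy of -30.7 kcal/mol. The back reaction faces a 95.2 kcal/mol reverse barrier above the product. In the forward direction the saddle point stands at a barrier of 64.5 kcal/mol above the separate reactants. The blind forecast of 46.0 kcal/mol for the barrier was 18.5 kcal/mol too low.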